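The bonds to be made and broken can be read off `O=[C:1]1[CH:4]=[CH:5][C@:6]1(F)C(F)(F)F>>O=[C:1]=[CH:4]/[CH:5]=[C:6](\F)C(F)(F)F`. C1-C6 breaks. C1-C4 rises to a double bond. C5-C6 rises to a double bond. C4-C5 drops to a single bond. These are the four changes, and no bond forms between atoms that stood apart.

What does the starting structure hold? `O=[C:1]1[CH:4]=[CH:5][C@:6]1(F)C(F)(F)F` is a four-membered ring of C1, C4, C5 and C6, a cyclobutenone. C1 is the carbonyl carbon, with its oxygen outside the ring. C4 and C5 each bear one hydrogen and share the ring's double bond. C6 is the saturated ring carbon, a stereocentre as drawn, joined to C1 and C5 and bearing a fluorine and a trifluoromethyl group.

What comes out? `O=[C:1]=[CH:4]/[CH:5]=[C:6](\F)C(F)(F)F` is an open chain built from the same atoms: one molecule goes in and one comes out. Reading along it, the chain runs from the oxygen through C1, C4 and C5 to C6. C1 stands between the oxygen and C4, with a double bond to each. That is a ketene unit. C4 is joined to C5 by a single bond, and C5 is joined to C6 by a double bond.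

What becomes of the groups on C6? The fluorine and the trifluoromethyl group both stay there. As drawn, the fluorine stands cis to C4 across C5-C6, and the trifluoromethyl group stands trans to C4. The carbon-oxygen double bond appears on both sides of the arrow.

How high is the saddle point between these two structures?

Each number in a solvent rests on single points at the gas-phase geometries, in electronic energy at B3LYP-D3(BJ)/def2-SVP, and is set against the gas phase; the barrier is counted from the minimum at the reactant end of the path; up to 0.5 kcal/mol counts as about the same. In the calculation, the ring opening has a barrier of 31.9 kcal/mol in the gas phase.

For acetonitrile, the conductor-like model raises the barrier by 0.6 kcal/mol; SMD raises it by 0.8 kcal/mol. For toluene, the conductor-like model raises the barrier by 0.4 kcal/mol; SMD raises it by 0.7 kcal/mol: the first counts as about the same as in the gas phase. Between the two solvents in the conductor-like model the barrier differs by 0.2 kcal/mol, which counts as about the same.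

The charges are IAO charges. The labelled atoms are the carbonyl carbon C1, the ring carbons C4 and C5, and C6, which bears the fluorine and the trifluoromethyl group; at them C1-C6 breaks, C1-C4 rises to a double bond, C5-C6 rises to a double bond, and C4-C5 drops to a single bond. Signs aside, the labelled atoms bear about as much charge at the transition state as at the reactant end of the path. In every 100 steps computed alike whose labelled atoms bear about as much charge, signs aside, at the transition state, acetonitrile in the conductor-like model lowers the barrier in 48, raises it in 17 and leaves it about the same in 35: this step belongs to the 17 with the higher barrier; in SMD acetonitrile raises this step's barrier.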